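How far along its path does the saddle point of this step lie, and where does that place the step among others of its class?

The groups at the reacting atoms can be read straight off the reaction as drawn, `F[C:3](=[CH2:4])[CH:5]=[O:1].C1[CH:8]=[CH:9]1>>F[C:3]1=[CH:5][O:1][C@H:9]2C[C@H:8]2[CH2:4]1`. One molecule is an unsaturated aldehyde built on the four-atom chain O1, C5, C3, C4. A fluorine sits on C3, an inner atom of that chain, with C5 and C4 as its neighbours. C5 is the aldehyde carbon: it bears one hydrogen and is double-bonded to O1. C4 is a methylene end, double-bonded to C3, and it bears two hydrogens. The other molecule is cyclopropene, a ring of three carbons. Its double bond joins C8 to C9, each of these two atoms bears one hydrogen, and the third ring atom, an unlabelled methylene group, is bonded to both of them.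

As drawn, from left to right, this step is a hetero-Diels-Alder reaction of a heterodiene with an alkene.

The heterodiene is the chain O1, C5, C3, C4, and the alkene is the double bond between C8 and C9. The two ends of the chain, C4 and O1, are the atoms that take up new bonds. C4-C8 forms between the methylene end and one alkene carbon, and O1-C9 forms between the aldehyde oxygen and the other alkene carbon. Two bonds form and none breaks. Four bonds change their order: C4-C3 drops to a single bond, C5-O1 drops to a single bond, C8-C9 drops to a single bond, and C3-C5 rises to a double bond.

The product, `F[C:3]1=[CH:5][O:1][C@H:9]2C[C@H:8]2[CH2:4]1`, holds a six-membered ring of O1, C5, C3, C4, C8 and C9, with one double bond in it, C3-C5. C3 keeps its fluorine, and O1 now links C5 to C9. C4 has become a ring methylene group between C3 and C8. C8 and C9 each keep one hydrogen and are shared with the three-membered ring, which stays closed around its methylene group. At the saddle point the reacting atoms form a ring of six atoms, and the shape is endo.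

A bond's progress is the share made of its change in Wiberg bond order from end to end of the path; the energies, electronic, in the gas phase, at B3LYP-D3(BJ)/def2-SVP, count from the complex of the two partners. The barrier comes to 10.8 kcal/mol, the reaction energy to -51.0 kcal/mol. At the saddle point C4-C8 measures 2.14 Å (bond order 0.37) and O1-C9 measures 2.26 Å (bond order 0.23). At the saddle point the two forming bonds have come 29% of their way on the mean; its class, 165 steps computed alike, has a median of 35%, with eight of ten from 28% to 42%: this step lies at the lower edge of that span. Of these steps the half with a reaction energy of -29.0 kcal/mol or under has its saddle points at a median of 30%, the other half at 39%: in this class the bonds have come less far at the saddle points of the more downhill steps; this step is of the more downhill half. Beside two other classes computed alike, from the most downhill on, each with its median reaction energy and the median of how far the bonds have come at its saddle points: 67 steps of the kind a diimide reduction of an alkyne: -89.5 kcal/mol, 15%; this step's own class, 165 steps: -29.0 kcal/mol, 35%; 128 steps of the kind a loss of dihydrogen from a five-membered ring (a 1,4-elimination across the ring): +10.1 kcal/mol, 47%. In 63 of every 100 steps of this step's class the bond that stands in C4-C8's place is further along at the saddle point than the one in O1-C9's, in 0 the other way round; in 37 the two are level or no call can be made; for this step no call can be made.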